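Student: How high is the barrier when the ring of `OC1(O)C=CNC1` falls apart into three molecules in one go, and what does the saddle point look like?

Tutor: Let us start as a forecaster did who saw only the drawn structures and no computed number. The forecaster pictured a ring splitting into three separate molecules at once. It reasoned that the products would be poor in stability, with a carbene left at one carbon and a triple bond made from what had been a ring double bond. The forecaster thought that the two hydroxyl groups would give the departing carbene some help through their lone pairs, and that the acetylene fragment would get no help from anything. The whole change was therefore expected to cost a lot of energy. The forecaster concluded that a step so costly should have a late transition state. It inferred that the breaking bonds should then be considerably stretched at that point, and it guessed a length for the bond from the carbene carbon to the alkene carbon and a somewhat shorter one for the bond from nitrogen to the other alkene carbon. The forecaster argued that severing three single bonds at once should demand a barrier above that of ordinary ring cleavages of this sort, and it guessed a value on that ground.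

Now look at the structures yourself. The reaction is `[OH:10][C:4]1([OH:8])[CH:7]=[CH:5][NH:1][CH2:2]1>>[H]/[O+:10]=[C-:4]\[OH:8].[NH:1]=[CH2:2].[CH:5]#[CH:7]`. The drawn ring has five atoms: N1, C2, C4, C7 and C5. C4 carries the two hydroxyl groups, O8 and O10. Three ring bonds are involved: C4-C2 breaks, N1-C5 breaks and C4-C7 breaks. What remains is `[H]/[O+:10]=[C-:4]\[OH:8]` from C4 and its oxygens, `[CH2:2]=[NH:1]` from N1 and C2, and `[CH:5]#[CH:7]` from C5 and C7. At the saddle point the reacting atoms form a ring of five atoms.

Take the lengths next. In the ring, the optimised structure has N1-C5 at 1.39 Å at the reactant end of the path, and the saddle point shows N1-C5 at 2.42 Å at the transition state. On this nitrogen-carbon distance, the forecast of 2.05 Å for N1-C5 came out 0.37 Å too short. For the next bond the geometries show C4-C7 at 1.51 Å at the reactant end of the path and C4-C7 at 2.21 Å at the transition state. The forecast of 2.15 Å for C4-C7 came out 0.06 Å too short, which counts as a hit. The third bond stands with C4-C2 at 2.27 Å.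

How far have the bonds come? A word on the measures: the bond orders are of Wiberg's kind, in the IAO basis and the charges are IAO charges, at B3LYP-D3(BJ)/def2-SVP. In the calculation, N1-C5 stands at 88% of its change in bond order at the transition state, while C4-C7 stands at 73% of its change in bond order. Over all of them, the three breaking bonds have made 78% of their change in bond order on average. As to where the saddle point lies along the way, the blind forecast that the transition state would be late holds: the saddle point is late. Along the computed path, the path has a single stage, and the saddle point has a single imaginary frequency of 373i cm-1.

That leaves the energy you asked about. The convention comes before any value: energies are given in electronic energy at ωB97M-V/def2-TZVP//B3LYP-D3(BJ)/def2-SVP in the gas phase, unless something else is named, and a barrier is counted from the minimum at the reactant end of the path. From one end of the path to the other, the calculation finds a reaction energy in electronic energy between the minima at the two ends of the path at ωB97M-V/def2-TZVP//B3LYP-D3(BJ)/def2-SVP in the gas phase that comes to 94.5 kcal/mol. The climb itself comes out as a 129.3 kcal/mol barrier in electronic energy above the minimum at the reactant end of the path at ωB97M-V/def2-TZVP//B3LYP-D3(BJ)/def2-SVP in the gas phase. Against that value, the blind forecast of 78.0 kcal/mol for the barrier in electronic energy above the minimum at the reactant end of the path at ωB97M-V/def2-TZVP//B3LYP-D3(BJ)/def2-SVP in the gas phase came out 51.3 kcal/mol too low.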